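Hand a synthetic chemist this drawing and no computer, and you have what the forecaster had: the structures and the bonds that change. It saw no distance, no energy and nothing on how the bonding shifts along the path. The step as drawn is `COB(OC)[C:9]1=[CH:7][C@@H:3]2[C:8](C)=[CH:11][C@H:4]1[C:10](=O)[O:5]2>>COB(OC)[c:9]1[cH:4][cH:11][c:8](C)[cH:3][cH:7]1.O=[C:10]=[O:5]`.

As drawn, from left to right, this step is a retro-Diels-Alder loss of carbon dioxide from the bicyclic adduct of a 2-pyrone and an alkyne.

Read the left side first. The reactant carries a six-membered carbon ring made of C3, C7, C9, C4, C11 and C8. C9 bears the boronic ester, C8 bears the methyl group, and the ring has two drawn double bonds, C9-C7 and C11-C8. C3 and C4 are joined across this ring by a two-atom lactone bridge, with O5 on C3 and C10 on C4. C10 also carries the carbonyl oxygen. Two bonds must break, C4-C10 and C3-O5. The bridge then leaves as carbon dioxide, and the carbon ring stays behind as the benzene ring on the right side, still holding the boronic ester and the methyl group.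

The forecaster reasoned that the two products would lie so far below the reactant that the step would have a strong pull. It argued that the new ring would already make itself felt at the transition state, and that this should keep the barrier in check. The forecaster expected the carbon-oxygen bond to stretch the more of the two. The forecaster pictured that bond breaking with separation of charge, leaving a carboxylate-like piece and an allylic cation. It reasoned that the lone pairs on the bridging oxygen would be ready to start the second double bond of carbon dioxide. The carbon-carbon bond at C4 should trail the other bond but stay close to it, on the forecaster's mistaken premise that the empty orbital on the neighbouring boron could take up negative character; in fact the boron sits on C9, the middle carbon of an allyl unit, which a charge at C4 does not reach by resonance. That bond should then be the shorter of the two at the transition state. The forecaster concluded that so stable a product would rule out a late transition state. It judged that both bonds would be stretched by similar amounts and that the transition state would be central.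

Start with the carbon-carbon bond at the bridgehead. The calculation has a C4-C10 distance of 1.54 Å at the reactant end of the path and a C4-C10 distance of 1.73 Å at the transition state. The forecast of 2.05 Å for C4-C10 was 0.32 Å too long.

Over at the bridging oxygen, the optimised structure has a C3-O5 distance of 1.46 Å at the reactant end of the path and a C3-O5 distance of 1.95 Å at the transition state. The forecast of 2.15 Å for C3-O5 was 0.20 Å too long.

Distances are one measure. How far has the bonding itself moved? By bond order is meant the Wiberg bond order in the IAO basis, by charge the IAO charge, at B3LYP-D3(BJ)/def2-SVP. The two breaking bonds stand at a bond order of 0.66 for C4-C10 at the transition state and a bond order of 0.44 for C3-O5. The two bonds drawn double in the ring carry a bond order of 1.67 for C11-C8 and a bond order of 1.65 for C9-C7. Around C4, the ring bonds show a bond order of 1.10 for C4-C11 and a bond order of 1.07 for C4-C9. Around C3, they show a bond order of 1.15 for C8-C3 and a bond order of 1.18 for C3-C7. The departing bridge has a bond order of 1.40 for O5-C10.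

Now the progress of the two bonds that go. C4-C10 has covered 28% of the way to its product bond order, and C3-O5 has covered 51% of the way to its product bond order. By this measure and by distance, the two bonds are stretched less evenly than the forecaster expected. The path runs in one stage. Along the path C4-C10 lags behind C3-O5, with a synchronicity of 0.70 at the transition state. The two breaking bonds have made 39% of their change in bond order on average at the transition state. The blind forecast that the transition state would be central does not hold: this is an early transition state.

That leaves the energies. Energies are given in free energy (low modes after Grimme, 1 atm) at M06-2X/def2-TZVP//B3LYP-D3(BJ)/def2-SVP in the gas phase, unless something else is named, and a barrier is counted from the minimum at the reactant end of the path. Over the step as a whole, the calculation gives a reaction energy of -50.0 kcal/mol in free energy (low modes after Grimme, 1 atm) between the minima at the two ends of the path at M06-2X/def2-TZVP//B3LYP-D3(BJ)/def2-SVP in the gas phase.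

The surroundings are the next matter. Going from the gas phase to a conductor-like polarizable continuum model of acetonitrile at B3LYP-D3(BJ)/def2-SVP, in electronic energy, lowers the barrier, counted from the reactant at its lowest located minimum, by 1.8 kcal/mol, and going from the gas phase to the SMD (solvation model based on density) continuum model of acetonitrile at B3LYP-D3(BJ)/def2-SVP, in electronic energy, lowers the barrier, counted from the reactant at its lowest located minimum, by 1.6 kcal/mol. For the second medium, going from the gas phase to a conductor-like polarizable continuum model of toluene at B3LYP-D3(BJ)/def2-SVP, in electronic energy, moves the barrier, counted from the reactant at its lowest located minimum, by 0.9 kcal/mol, which counts as about the same, and going from the gas phase to the SMD (solvation model based on density) continuum model of toluene at B3LYP-D3(BJ)/def2-SVP, in electronic energy, moves the barrier, counted from the reactant at its lowest located minimum, by 0.9 kcal/mol, which counts as about the same.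

The height of the climb itself comes at the end. With the saddle point and the minima on both sides kept as optimised at B3LYP-D3(BJ)/def2-SVP, the barrier in free energy (low modes after Grimme, 1 atm) above the minimum at the reactant end of the path in the gas phase comes to 14.1 kcal/mol at B3LYP-D3(BJ)/def2-SVP, 12.4 kcal/mol at B3LYP-D3(BJ)/def2-TZVP, 16.7 kcal/mol at PBE0-D3(BJ)/def2-TZVP, 19.2 kcal/mol at ωB97M-V/def2-TZVP and 19.8 kcal/mol at M06-2X/def2-TZVP. The blind forecast of 27.0 kcal/mol for the barrier in free energy (low modes after Grimme, 1 atm) above the minimum at the reactant end of the path at M06-2X/def2-TZVP//B3LYP-D3(BJ)/def2-SVP in the gas phase was 7.2 kcal/mol too high.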